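A: In `COC(=O)[C:9]1=[C:7](C(F)F)[C@@H:8]2O[C@H:4]1[CH:6]=[CH:3]2>>COC(=O)[c:9]1[c:7](C(F)F)[cH:8]o[cH:4]1.[CH:3]#[CH:6]` the ester group sits on C9 and the difluoromethyl group on C7, and C9 and C7 are doubly bonded as drawn. C9 is bonded to the bridgehead C4, C7 to the bridgehead C8, and an oxygen bridges C4 and C8. C4 and C8 also carry C6 and C3 of the unsubstituted alkene.

B: What is lost?

A: C4-C6 and C8-C3 break. C3 and C6 leave as `C#C`, and the remaining atoms make up the furan `COC(=O)c1cocc1C(F)F`.

A: The step drawn here, read from left to right, is a retro-Diels-Alder loss of an alkyne from a 7-oxanorbornadiene to a furan.

B: What would one expect for the height of the climb?

A: The forecaster reasoned that gaining the furan ring and releasing the cage would keep the barrier down. Expelling an alkyne rather than an alkene should cost extra.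

B: And the two bonds, with different groups next door?

A: The forecaster reasoned that the ester group would spread the pi character emerging at C4 through C9 into its carbonyl. The difluoromethyl group should offer no such conjugation at C8. C4-C6 would then change before C8-C3.

B: Could an intermediate intervene?

A: The forecaster judged that both bonds would stretch in one event and that no intermediate could be stabilized, so the path should run in one stage.

B: And the saddle point?

A: The forecaster pictured the breaking bonds stretched but unsevered there, with the furan only partly formed. The transition state should then lie centrally.

B: On what footing do the numbers stand?

A: What follows is electronic energy at B3LYP-D3(BJ)/def2-SVP in the gas phase wherever nothing else is named, with each barrier counted from the minimum at the reactant end of the path. For the bonds, by bond order is meant the Wiberg bond order in the IAO basis.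

B: Which atoms should we watch near the top?

A: Look at C8-C3 and C4-C6: 50% into the stretch of the path in which the bonds change, the electronic energy at B3LYP-D3(BJ)/def2-SVP in the gas phase stands at 37.0 kcal/mol above the minimum at the reactant end of the path; C8-C3 is 2.19 Å long (bond order 0.38), C4-C6 is 2.07 Å long (0.44).

B: How high is the climb?

A: The climb comes out as a 36.9 kcal/mol barrier in electronic energy above the minimum at the reactant end of the path at B3LYP-D3(BJ)/def2-SVP in the gas phase. Beside it the calculation places a 41.8 kcal/mol barrier in electronic energy above the minimum at the reactant end of the path at ωB97M-V/def2-TZVP//B3LYP-D3(BJ)/def2-SVP in the gas phase. On its height, the blind forecast of 32.0 kcal/mol for the barrier in electronic energy above the minimum at the reactant end of the path at B3LYP-D3(BJ)/def2-SVP in the gas phase came out 4.9 kcal/mol too low.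

B: Where does the transition state lie?

A: The transition state comes at 52% of the stretch of the path in which the bonds change. As for its position, the blind forecast that the transition state would be central holds: judged by how far the bond changes have come, the transition state is central.

B: Does the path hold an intermediate?

A: The forecast that the path would run in one stage holds: the path runs in one stage.

B: Do the two bonds change together or one after the other?

A: C8-C3 is half changed at 43% of the stretch of the path in which the bonds change, and C4-C6 is half changed at 48% of that stretch. Concerning the sequence, the blind forecast that C4-C6 would change before C8-C3 along the path stays open: the calculation does not settle it.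

B: Where do C8-C3 and C4-C6 stand towards the close of the stretch?

A: Staying with those two bonds, 98% into the stretch of the path in which the bonds change, the electronic energy at B3LYP-D3(BJ)/def2-SVP in the gas phase stands at 21.3 kcal/mol above the minimum at the reactant end of the path; C8-C3 is 2.64 Å long (bond order 0.05), C4-C6 is 2.57 Å long (0.06). The point at 98% of that stretch is not the path's end: its energy stands 11.9 kcal/mol above the minimum at the product end of the path. The whole step comes with a 9.4 kcal/mol reaction energy in electronic energy between the minima at the two ends of the path at B3LYP-D3(BJ)/def2-SVP in the gas phase.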